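`FC(F)(F)[S@:9]([S:8][CH3:5])=[O:4]`

The ring to keep in view has five atoms, H5, C5, S8, S9 and O4, and it stands at the saddle point of this reaction: `FC(F)(F)[S@:9]([S:8][CH3:5])=[O:4]>>[CH2:5]=[S:8].FC(F)(F)[S:9][OH:4]`. Start on the left with `[CH3:5][S:8][S@:9](=[O:4])C(F)(F)F`. S9 carries the trifluoromethyl group, the oxygen O4 and the second sulfur S8. S8 in turn holds the methyl carbon C5, and H5 is one of the three hydrogens on that carbon. On the right the same atoms stand in two molecules, `[CH2:5]=[S:8]` and `[OH:4][S:9]C(F)(F)F`. Reading across the two sides, H5 leaves C5 and ends up on O4: H5-C5 breaks and H5-O4 forms. S8-S9 breaks as well, and the starting material comes apart into two molecules. C5-S8 rises to a double bond, and S9-O4 drops to a single bond.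

As drawn, from left to right, this step is a syn elimination of a thiosulfinate over five centres, giving a thiocarbonyl compound and a sulfenic acid.

A chemist reading this result has one plain question: how high is the climb from the starting molecule to that ring? A second comes straight behind it: how much does that number depend on the level used? And where do the two separate products stand against the starting molecule? The level is B3LYP-D3(BJ)/def2-SVP in the gas phase and the energies are given in electronic energy, unless something else is named; a barrier is counted from the reactant at its lowest located minimum. The saddle point and the minima on both sides were optimised at B3LYP-D3(BJ)/def2-SVP, and each other level in this text is a single point on those same geometries.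

The shifts come first, and the barriers themselves stand behind them. Start at B3LYP/def2-SVP: at B3LYP-D3(BJ)/def2-SVP, in electronic energy, the D3(BJ) dispersion term moves the barrier, counted from the reactant at its lowest located minimum, by 0.3 kcal/mol, which counts as about the same. Then comes the other single point: set against B3LYP-D3(BJ)/def2-SVP, ωB97X-D/6-311+G(d,p)//B3LYP-D3(BJ)/def2-SVP raises the barrier, counted from the reactant at its lowest located minimum, by 6.0 kcal/mol, both in electronic energy in the gas phase.

Now the barriers, with the geometry's own level as the starting line. For the climb to the ring the calculation has a barrier of 17.9 kcal/mol in electronic energy above the reactant at its lowest located minimum at B3LYP-D3(BJ)/def2-SVP in the gas phase. The single point that comes next has a barrier of 17.6 kcal/mol in electronic energy above the reactant at its lowest located minimum at B3LYP/def2-SVP//B3LYP-D3(BJ)/def2-SVP in the gas phase. The remaining single point gives a barrier of 23.9 kcal/mol in electronic energy above the reactant at its lowest located minimum at ωB97X-D/6-311+G(d,p)//B3LYP-D3(BJ)/def2-SVP in the gas phase.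

What about the other end of the path, with the two products apart from each other? Here the geometry's own level has a reaction energy of 16.6 kcal/mol in electronic energy between the separate, relaxed molecules of the two sides at B3LYP-D3(BJ)/def2-SVP in the gas phase. The first single point has a reaction energy of 11.1 kcal/mol in electronic energy between the separate, relaxed molecules of the two sides at B3LYP/def2-SVP//B3LYP-D3(BJ)/def2-SVP in the gas phase. The second single point has a reaction energy of 11.5 kcal/mol in electronic energy between the separate, relaxed molecules of the two sides at ωB97X-D/6-311+G(d,p)//B3LYP-D3(BJ)/def2-SVP in the gas phase. Outside that comparison, ωB97M-V/def2-TZVP, which benchmarks usually find more accurate, gives this step a barrier of 29.4 kcal/mol and a reaction energy of +21.4 kcal/mol on the same geometries.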